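Bonds to track in `CC(C)(C)O[C:2]1=[C:4](Cl)[CH2:3][S:6](=O)(=O)[CH2:8]1>>CC(C)(C)O[C:2]([C:4](Cl)=[CH2:3])=[CH2:8].O=[S:6]=O`: C3-S6 and C8-S6 break, and the drawing has no bond that forms between atoms that were apart. The step drawn here, read from left to right, is a cheletropic loss of sulfur dioxide from a 3-sulfolene to a diene.

Note to self, reactant first. It's a five-membered ring, read round as C2, C4, C3, S6, C8 and back to C2, and C4-C2 is its one carbon-carbon double bond. S6 carries two oxygens, each drawn with a double bond, and its two carbon partners are C3 and C8, both methylene carbons. C4 carries a chlorine atom. C2 carries the oxygen of a tert-butoxy group.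

Product side: two separate molecules. One is sulfur dioxide, S6 with its two oxygens and no bond to carbon. The other is an open chain of four carbons in the order C3, C4, C2, C8. C3 and C8 are its methylene ends, and C4 and C2 are its inner carbons, each with its substituent. In this diene, C3-C4 rises to a double bond and C2-C8 rises to a double bond, while C4-C2 drops to a single bond. The ring is gone, and C3 and C8 have each lost their sulfur partner.

One set of geometries, optimised at B3LYP-D3(BJ)/def2-SVP, serves both levels; all energies are electronic energies in the gas phase; by reaction energy is meant the difference between the separate, relaxed molecules of the two sides. For this step the calculation gives a reaction energy of 15.2 kcal/mol at M06-2X/def2-TZVP and of 16.4 kcal/mol at ωB97M-V/def2-TZVP: the reaction energy shifts by +1.2 kcal/mol. Within the class, over 493 counted steps, the median shift is +0.8 kcal/mol and eight of ten fall between +0.4 kcal/mol and +1.5 kcal/mol; among those counted, this step lies inside that span. With a further step of this class in hand, the estimate of the reaction energy at ωB97M-V/def2-TZVP is the value at M06-2X/def2-TZVP plus 0.8 kcal/mol, give or take 0.7 kcal/mol, that span's farthest reach from its median; what the margin covers is the shift's spread among the counted steps, not the error of either level. Applied to this step, the rule turns 15.2 kcal/mol into 16.0 kcal/mol (plus 0.8 kcal/mol), against 16.4 kcal/mol at ωB97M-V/def2-TZVP, 0.4 kcal/mol away, inside the margin.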